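How do these two reactions compare, from the bonds that change to the last number the calculation gives?

Let us take the drawings slowly, atom by atom. The drawing `O[CH:7]=[O:8].C=[CH:5][O:3]C>>C=[CH:5][O:8][C@H:7](O)[O:3]C` is the first reaction, and it labels four atoms. C7 is the carbon of formic acid, `O[CH:7]=[O:8]`: it carries a hydroxyl group, a hydrogen and, by a double bond, O8. O8 is the carbonyl oxygen, and the hydroxyl oxygen beside it bears no label. In methyl vinyl ether, `C=[CH:5][O:3]C`, O3 is the ether oxygen, with a methyl group on one side and C5 on the other. C5 is the inner carbon of the vinyl group: it has a double bond to an unlabelled methylene end and a single bond to O3.

The drawing `CC(C)=C(C)C[CH:10]=[O:9].[H][H]>>CC(C)=C(C)C[CH2:10][OH:9]` is the second reaction, and it labels two atoms. C10 is the aldehyde carbon of `CC(C)=C(C)C[CH:10]=[O:9]`: it has a double bond to O9, a hydrogen of its own and a bond to a methylene carbon. That methylene group joins it to a carbon-carbon double bond carrying three methyl groups. O9 is the aldehyde oxygen. Ha and Hb are the two atoms of the hydrogen molecule, `[H][H]`.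

Let us follow the labels across the arrow of the first reaction. O3-C7 forms, and the ether oxygen ends on the carbon of the acid. C5-O8 forms, and the carbonyl oxygen ends on the vinyl carbon. C5-O3 breaks, and the vinyl group parts from the oxygen that carries the methyl group. C7-O8 drops to a single bond. Put shortly, O8 takes the place of O3 on C5, and O3 goes to C7. In the product, `C=[CH:5][O:8][C@H:7](O)[O:3]C`, C7 is bonded to three oxygens: the hydroxyl oxygen it began with, O8 and O3. O8 now carries the vinyl group and O3 still carries the methyl group, which gives C7 four different groups, and the drawing fixes its configuration. The carbon-carbon double bond of the vinyl group, the methyl group, the hydroxyl group and the hydrogen on C7 stay as they are. At the transition state the reacting atoms O3, C7, O8 and C5 form a ring of four atoms.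

The second reaction can be read in the same way. Ha-Hb breaks. C10-Hb forms, and Hb ends on the aldehyde carbon. O9-Ha forms, and Ha ends on the aldehyde oxygen. C10-O9 drops to a single bond. The product, `CC(C)=C(C)C[CH2:10][OH:9]`, is an alcohol: C10 is now a methylene carbon with two hydrogens, and O9 is a hydroxyl oxygen. The carbon-carbon double bond and its three methyl groups stay as they are. At the transition state the reacting atoms C10, O9, Ha and Hb form a ring of four atoms.

Now lay the two accounts next to each other. In each, two bonds form and one breaks, and a carbonyl double bond ends as a single bond. In each, the carbonyl carbon and the carbonyl oxygen both receive a new bond, and the two ends of the bond that breaks are what they receive. The drawings part on what those ends are: an oxygen and a vinyl carbon in one, two hydrogens in the other. The carbonyl groups differ as well, one belonging to an acid with its hydroxyl group, the other to an aldehyde with a branched carbon chain. Across the pair of drawings, one or more of the bonds that form or break in the second reaction end at a hydrogen atom, in the first reaction none does; both start from two molecules and end as one; the two are paired because their electronic barriers lie within 5.0 kcal/mol, their heavy atoms within three, they share no molecule and are not of one class.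

All barriers here stand at ωB97M-V/def2-TZVP on geometries from B3LYP-D3(BJ)/def2-SVP in the gas phase; each barrier is counted from the separated molecules. Zero-point and thermal terms come from a frequency calculation at B3LYP-D3(BJ)/def2-SVP, at 298.15 K.

From electronic energy to free energy, the first reaction's barrier in kcal/mol reads 63.8 (electronic energy), 63.8 (zero-point energy added), 63.1 (enthalpy), 75.7 (free energy, harmonic, 1 atm), 74.0 (free energy, low modes after Grimme, 1 M).

The barrier of the second reaction, kind by kind, in kcal/mol: 66.6 (electronic energy), 69.6 (with zero-point energy), 67.7 (enthalpy), 76.7 (free energy, harmonic, 1 atm), 74.7 (free energy, low modes after Grimme, 1 M).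

Moving the standard state from 1 atm to 1 M lowers both free-energy barriers by 1.9 kcal/mol at 298.15 K (RT ln 24.46): in each reaction two molecules become one saddle point. The low modes' treatment after Grimme moves the first reaction's barrier by +0.2 and the second's by -0.1 kcal/mol in the last step, apart from the standard state.

In electronic energy the second reaction's barrier is the higher by 2.8 kcal/mol; in free energy (low modes after Grimme, 1 M) the two lie within 1.0 kcal/mol of each other: the gap has closed to within that mark. Zero-point energy gives -3.0, the step to enthalpy +1.2, the step to free energy +3.6 and the last step +0.3 kcal/mol to the first reaction's barrier less the second's: in sum +2.1 kcal/mol, from -2.8 kcal/mol in electronic energy to -0.7 kcal/mol in free energy (low modes after Grimme, 1 M); a plus raises the first reaction's barrier against the second's. Of the four steps the step to free energy moves the gap most; in 42 of every 100 pairs of this kind (a hydrogen at the changing bonds in one reaction alone; both from two molecules to one) chosen as this one is, computed alike, in which one step leads at all, the same step leads; the step to free energy and zero-point energy pull against each other. From enthalpy to free energy (harmonic, 1 atm) the first reaction's barrier shifts by +12.6 and the second reaction's by +9.0 kcal/mol; 3.6 kcal/mol lies between the two steps, and the higher one is the first reaction's. Of the first reaction's step of +12.6 kcal/mol from enthalpy to free energy (harmonic, 1 atm), translation gives +10.6, rotation +5.2, the vibrations -3.2 kcal/mol. Of the second reaction's step of +9.0 kcal/mol from enthalpy to free energy (harmonic, 1 atm), translation gives +8.4, rotation +0.8, the vibrations -0.2 kcal/mol. From the motion of whole molecules (translation and rotation) come 6.6 kcal/mol between the two steps, and 3.0 kcal/mol of that is taken back by the vibrations; in 82 of 100 pairs of this kind in which this step leads the larger of the two differences comes from the motion of whole molecules. In 67 of 100 pairs of this kind the zero-point step is the lower where a hydrogen is among the atoms whose bonds form or break; in this pair it is the other way round; here every pair of the kind is counted, whichever step leads, and only the two zero-point steps are compared.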